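`CC[S:2][O:9][CH2:1][C:7]#[CH:3]`

The reactant carries an ethyl group on S2, and the one other neighbour of S2 is O9. O9 is bonded in turn to the methylene carbon C1, and C1 is joined to the alkyne carbon C7. The chain ends at C3, an alkyne carbon that bears one hydrogen. Apart from the ethyl group, every carbon, oxygen and sulfur atom of the molecule is a reacting atom, and C1 and C3 carry hydrogens alone beyond their neighbours in the chain. The reaction as drawn is `CC[S:2][O:9][CH2:1][C:7]#[CH:3]>>CC[S@@:2]([CH:3]=[C:7]=[CH2:1])=[O:9]`. The step drawn here, read from left to right, is a [2,3]-sigmatropic rearrangement of a propargylic sulfenate to an allenyl sulfoxide.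

S2 and C3 stand at the two ends of the chain S2, O9, C1, C7, C3, and C3-S2 forms between these ends. C1-O9 breaks in the same step, which leaves O9 attached to S2 alone. At the saddle point the reacting atoms form a ring of five atoms: S2, O9, C1, C7 and C3. Three further bonds change with these two. O9-S2 rises to a double bond, C7-C1 rises to a double bond, and C3-C7 drops from a triple to a double bond. The ethyl group takes part in none of these changes. In the product `[CH2:1]=[C:7]=[CH:3][S@@:2](=[O:9])CC`, the new feature at sulfur is a carbon neighbour: S2 bears the ethyl group, the doubly bonded O9 and C3, and it is drawn with a defined configuration. The new carbon unit is an allene, with C7 double-bonded to both C3 and C1, C3 bearing one hydrogen and C1 a methylene end with two.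

Both barriers are electronic energies in the gas phase, counted from the reactant at its lowest located minimum, on geometries from B3LYP-D3(BJ)/def2-SVP. -2.0 kcal/mol: by so much this step's barrier moves from M06-2X/def2-TZVP, 25.3 kcal/mol, to ωB97M-V/def2-TZVP, 23.3 kcal/mol. The 65 steps of its class computed alike show -1.8 kcal/mol in the median for that change, eight of ten between -2.5 kcal/mol and -1.5 kcal/mol: this step lies inside that span. The barrier at M06-2X/def2-TZVP with the class's median added came within 0.7 kcal/mol of the barrier at ωB97M-V/def2-TZVP in eight of ten or more of these steps: allow for as much on a next step of the class. For this step the sum is 23.5 kcal/mol and the barrier at ωB97M-V/def2-TZVP 23.3 kcal/mol: 0.2 kcal/mol apart, within the allowance; with nothing added the two barriers lie 2.0 kcal/mol apart; this step is itself among the 65 steps counted.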